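In `c1ccc([C:5]2([N+:3](=[O:6])[O-:8])CCC[CH2:7]2)cc1>>[O:6]=[N:3][OH:8].c1ccc([C:5]2=[CH:7]CCC2)cc1` the bonds to be made and broken are H7-O8, which forms, and H7-C7 and C5-N3, which break. As drawn, from left to right, this step is a five-centre loss of nitrous acid from a nitroalkane. The molecule on the left is a cyclopentane ring that carries a phenyl ring and a nitro group on one and the same ring carbon. That carbon is C5, which has no hydrogen of its own, and the nitro group is bound to it through N3. N3 is drawn with a formal positive charge and O8 with a formal negative charge, while O6 is the doubly bound oxygen of the group. C7 is the ring methylene carbon directly bonded to C5, and H7 is one of its two hydrogens. The path from H7 to O8 in the drawing runs through C7, C5 and N3. Two molecules stand on the right. One is nitrous acid, in which the former H7 sits on O8 and neither N3 nor O8 bears a formal charge. The other is a cyclopentene with the phenyl ring on one carbon of its double bond. That double bond lies between C5 and C7: C7-C5 rises to a double bond, and C7 is left with one hydrogen. The geometries, the harmonic frequencies and the energies all come from one level, B3LYP-D3(BJ)/def2-SVP in the gas phase; in this class one molecule becomes two; for both reaction energies the reactant side's energy is taken off the product side's: a difference between the separate, relaxed molecules of the two sides; 298.15 K, every species an ideal gas at 1 atm; the entropy term means minus the temperature times the entropy of the product side less that of the reactant side, so lost entropy shows as a plus. The electronic reaction energy of this step, 21.2 kcal/mol, becomes 5.6 kcal/mol in free energy: the correction amounts to -15.6 kcal/mol. One molecule ends as two, so vibration has turned into free motion: the entropy term alone comes to -12.4 kcal/mol; beside the entropy term stands -3.2 kcal/mol of zero-point energy and thermal enthalpy. For the 8,900 computed steps of whatever class in which one molecule becomes two, the largest with 27 non-hydrogen atoms, the median correction is -15.2 kcal/mol, four in five from -17.1 kcal/mol to -13.4 kcal/mol; without a class to go by, the rule by the count of molecules gives the estimate: the electronic reaction energy less 15.2 kcal/mol, with a margin of 1.9 kcal/mol. The margin is too narrow for some kinds of splitting, though, which take off about 18 kcal/mol. Narrowed to this class (94 counted steps) the median correction is -16.6 kcal/mol and four in five fall between -17.7 kcal/mol and -15.7 kcal/mol; this step's own correction lies over that range. On a further step of the class the estimate of the reaction energy in free energy is its electronic reaction energy less 16.6 kcal/mol, with a margin of 1.1 kcal/mol, and at least four in five of the counted corrections lie that near the median; neither margin says how accurate a reaction energy is at this level: each measures the spread of the correction. Worked on this step, the rule by the count of molecules gives 6.0 kcal/mol; the calculation has 5.6 kcal/mol; the two lie 0.4 kcal/mol apart, inside the count's margin of 1.9 kcal/mol. Worked with the class's median, 21.2 kcal/mol less 16.6 kcal/mol comes to 4.6 kcal/mol, which lies 1.0 kcal/mol from the computed 5.6 kcal/mol, inside the class's margin of 1.1 kcal/mol; here the rule by the count of molecules comes nearer; a step beyond the end of the class's range that lies nearer the median can still lie inside the class's margin, which is that range's longer side.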